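`CO[c:5]1[cH:7][cH:2]oc(=O)[cH:9]1.CS[C:1]#[C:8]C`

The bonds to make are C9-C1 and C2-C8, and the bonds that change in order are C5-C7, C9-C5, C7-C2 and C1-C8, all read from the labels of this reaction: `CO[c:5]1[cH:7][cH:2]oc(=O)[cH:9]1.CS[C:1]#[C:8]C>>CO[C:5]1=[CH:7][C@H:2]2OC(=O)[C@@H:9]1[C:1](SC)=[C:8]2C`. The step drawn here, read from left to right, is a Diels-Alder reaction of a 2-pyrone with an alkyne.

The pyrone `CO[c:5]1[cH:7][cH:2]oc(=O)[cH:9]1` is a ring of six atoms, five carbons and one oxygen. Walk round it from the substituted carbon: C5 carries the methoxy group, C7 and C2 each carry a hydrogen, C2 is joined to the ring oxygen, that oxygen is joined to the carbonyl carbon, and the carbonyl carbon is joined to C9, which carries a hydrogen and closes the ring on C5. The two pyrone carbons that take up new bonds are C2, next to the ring oxygen, and C9, next to the carbonyl carbon.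

The alkyne `C[C:8]#[C:1]SC` has a methylthio group on C1 and a methyl group on C8, and neither alkyne carbon carries a hydrogen. The new bonds pair the ends in one way: C9 goes to C1, the carbon with sulfur, and C2 goes to C8, the carbon with the methyl group. The methoxy group on C5 stands next to C9, and C7 carries only its hydrogen.

Inside the pyrone the bonds shift. C9-C5 drops to a single bond. C7-C2 drops to a single bond. C5-C7 rises to a double bond, with the methoxy group at its C5 end. The triple bond C1-C8 of the alkyne is a double bond in the product, with the methylthio group still on C1 and the methyl group still on C8. None of the drawn bonds comes apart outright, and the ester link through the ring oxygen and the carbonyl carbon stays in place.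

The product `CO[C:5]1=[CH:7][C@H:2]2OC(=O)[C@@H:9]1[C:1](SC)=[C:8]2C` is a bicycle. C2 and C9 are its bridgeheads, each holding one hydrogen, and three bridges of two atoms run between them: C7 and C5; C8 and C1; the ring oxygen and the carbonyl carbon.

At B3LYP-D3(BJ)/def2-SVP in the gas phase: electronic energies, counted from the complex of the two partners; a bond's progress is the share made of its change in Wiberg bond order between the path's two ends. This step's barrier is 32.2 kcal/mol and its reaction energy -20.9 kcal/mol. The saddle point has C9-C1 at 2.36 Å (bond order 0.27) and C2-C8 at 2.10 Å (bond order 0.41). There the two forming bonds have come 35% of their way on the mean; in its class, 157 steps computed alike, the median is 33% and eight of ten lie between 31% and 35%: this step lies at the upper edge of that span, within a point of its end. These steps split at their median reaction energy, -31.9 kcal/mol: the more downhill half has its saddle points at a median of 32%, the other half at 34%: in this class the bonds have come less far at the saddle points of the more downhill steps; this step is of the less downhill half. Three classes computed alike, in the order of their median reaction energies, each with that median and with the median of how far the bonds have come at its saddle points: a diimide reduction of an alkyne, 70 steps: -89.3 kcal/mol, 15%; this step's class, 157 steps: -31.9 kcal/mol, 33%; a retro-Diels-Alder loss of an alkene from a bicyclooctadiene to an arene, 114 steps: -5.2 kcal/mol, 51%. Within 2 points of the median of this step's class: there lie eight of ten or more of its steps, and so much a next step of the class has to allow for; less far the more downhill that next step is.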